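`CCC/[C:3]([CH2:4]CC)=[O+:1]/[O-:7]`

Reading the drawing first. C3 carries a propyl group and is joined to C4 and O1. C4 carries an ethyl group, H4 and one further hydrogen. O1 bears the formal positive charge and is bonded to the terminal O7, which bears the formal negative charge. The reaction as drawn is `CCC/[C:3]([CH2:4]CC)=[O+:1]/[O-:7]>>CCC/[C:3](=[CH:4]\CC)[O:1][OH:7]`.

As drawn, from left to right, this step is a 1,4-shift of a hydrogen from the syn alkyl group of a carbonyl oxide to its end oxygen.

So H4-O7 forms and H4-C4 breaks, C4-C3 rises to a double bond, and C3-O1 drops to a single bond.

The forecaster pictured O7 as the nucleophilic end reaching across to take H4 from C4. The forecaster argued that the H4-C4 bond should be somewhat weaker than a primary one since C4 carries an ethyl group. The new double bond should also be more substituted, and that should lower the barrier against the simplest methyl case. The forecaster thought the propyl group on C3 would make O7 a little more basic, and that should help the abstraction. The forecaster expected a slightly bent transfer inside the cyclic arrangement, and that should keep the barrier from being very low. The closed-shell product should lie clearly below the reactant, and extra alkyl substitution on the new double bond should add to that.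

Before any number, the convention: barriers are counted from the reactant at its lowest located minimum; unless something else is named they are given in electronic energy, in the gas phase, at ωB97M-V/def2-TZVP//B3LYP-D3(BJ)/def2-SVP. The calculation gives a 15.9 kcal/mol barrier in electronic energy above the reactant at its lowest located minimum at ωB97M-V/def2-TZVP//B3LYP-D3(BJ)/def2-SVP in the gas phase. The blind forecast of 15.0 kcal/mol for the barrier in electronic energy above the reactant at its lowest located minimum at ωB97M-V/def2-TZVP//B3LYP-D3(BJ)/def2-SVP in the gas phase came out 0.9 kcal/mol too low, which counts as a hit.

Where does the count start? One molecule reacts here, and the count can start from two places on it. The path begins in a minimum of its own, and from there the climb comes to a 15.3 kcal/mol barrier in electronic energy above the minimum at the reactant end of the path at ωB97M-V/def2-TZVP//B3LYP-D3(BJ)/def2-SVP in the gas phase.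

Next the level, on unchanged geometries. The barrier in electronic energy above the reactant at its lowest located minimum in the gas phase, always with the saddle point and the minima on both sides as optimised at B3LYP-D3(BJ)/def2-SVP, comes to 15.8 kcal/mol at B3LYP-D3(BJ)/def2-SVP, 17.3 kcal/mol at M06-2X/6-311+G(d,p), 14.8 kcal/mol at PBE0-D3(BJ)/def2-TZVP, 15.6 kcal/mol at ωB97X-D/def2-SVP and 15.9 kcal/mol at ωB97M-V/def2-TZVP. Against the geometry's own level, in electronic energy in the gas phase, the change from B3LYP-D3(BJ)/def2-SVP to M06-2X/6-311+G(d,p)//B3LYP-D3(BJ)/def2-SVP raises the barrier, counted from the reactant at its lowest located minimum, by 1.5 kcal/mol. Likewise, in electronic energy in the gas phase, the change from B3LYP-D3(BJ)/def2-SVP to PBE0-D3(BJ)/def2-TZVP//B3LYP-D3(BJ)/def2-SVP moves the barrier, counted from the reactant at its lowest located minimum, by 1.0 kcal/mol, which counts as about the same. The third comparison: in electronic energy in the gas phase, the change from B3LYP-D3(BJ)/def2-SVP to ωB97X-D/def2-SVP//B3LYP-D3(BJ)/def2-SVP moves the barrier, counted from the reactant at its lowest located minimum, by 0.2 kcal/mol, which counts as about the same.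

Continuum solvent comes last. Going from the gas phase to a conductor-like polarizable continuum model of acetonitrile at B3LYP-D3(BJ)/def2-SVP, in electronic energy, raises the barrier, counted from the reactant at its lowest located minimum, by 2.8 kcal/mol. On swapping the model, going from the gas phase to the SMD (solvation model based on density) continuum model of acetonitrile at B3LYP-D3(BJ)/def2-SVP, in electronic energy, raises the barrier, counted from the reactant at its lowest located minimum, by 2.2 kcal/mol. Then the other solvent: going from the gas phase to a conductor-like polarizable continuum model of toluene at B3LYP-D3(BJ)/def2-SVP, in electronic energy, raises the barrier, counted from the reactant at its lowest located minimum, by 1.4 kcal/mol. With its second model, going from the gas phase to the SMD (solvation model based on density) continuum model of toluene at B3LYP-D3(BJ)/def2-SVP, in electronic energy, moves the barrier, counted from the reactant at its lowest located minimum, by 0.9 kcal/mol, which counts as about the same.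

Now where the step leads. The step has a reaction energy of -17.9 kcal/mol in electronic energy between the minima at the two ends of the path at ωB97M-V/def2-TZVP//B3LYP-D3(BJ)/def2-SVP in the gas phase. It also has a reaction energy of -15.8 kcal/mol in electronic energy between the minima at the two ends of the path at B3LYP-D3(BJ)/def2-SVP in the gas phase. Finally it shows a reaction energy of -17.4 kcal/mol in electronic energy between the separate, relaxed molecules of the two sides at ωB97M-V/def2-TZVP//B3LYP-D3(BJ)/def2-SVP in the gas phase. The blind forecast of -18.0 kcal/mol for the reaction energy in electronic energy between the separate, relaxed molecules of the two sides at ωB97M-V/def2-TZVP//B3LYP-D3(BJ)/def2-SVP in the gas phase came out 0.6 kcal/mol too low, which counts as a hit.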